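A: Take `C=C(O)C(N)C(C)=O` as drawn, and with labels `C=[C:4]([OH:5])[CH:3]([C:7](C)=[O:10])[NH2:2]`. The centre is C3, a carbon with one hydrogen and three substituents. One substituent is the amino group: its nitrogen is N2, and H2 is one of the hydrogens on it. One is the acetyl group, with C7 as the carbonyl carbon and O10 as the carbonyl oxygen. The remaining one is C4, an enol carbon that holds the hydroxyl oxygen O5 and a double bond to a terminal methylene group.

B: We want to carry these labels beyond one step. What are they worth there?

A: That needs saying in full.

The labels are carried from one step into the next, so that an atom has one label throughout. Where a molecule has several like atoms, which of them gets the label is our convention, no finding. From the first structure to the last, by the labels: C7-O5, C7-C4 and O10-H2 are there at the end and were not at the start; C3-C7, C4-O5 and N2-H2 were there at the start and are not at the end.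

B: Two questions, then. Which molecules stand between the two ends, and how high is each saddle point?

A: Begin with the drawing. O5 is bonded to C4, C4 to C3, and C3 to C7. At the saddle point of the first step the reacting atoms C7, O5, C4 and C3 form a ring of four atoms. In step 1 C7-O5 forms and C3-C7 and C4-O5 break.

B: What does that give?

A: Two molecules, `C=C=CN` and `CC(=O)O`. In `C[C:7](=[O:10])[OH:5]` the hydroxyl oxygen O5 is bonded to C7, beside the methyl group and O10. The acetyl group has become acetic acid. In `C=[C:4]=[CH:3][NH2:2]` C4 carries no oxygen and holds two double bonds, one to the methylene group and one to C3. C3-C4 rises to a double bond. The carbon C3 keeps its hydrogen and its amino group.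

B: Does the amino group take part here?

A: Its bonds are drawn unchanged on both sides of this step. N2 is on C3, and H2 is on N2.

B: How high is the saddle point between these two sides?

A: The conventions come before any number.

At B3LYP-D3/TZVP in the gas phase, all energies are electronic energies, without zero-point or thermal corrections; a barrier counts from the side before its step, each molecule optimised on its own. The energies are the RGD1 data set's own, at B3LYP-D3/TZVP; the set tied each saddle point to its reaction by a trained classifier and reports no path followed from any of them at a DFT level; bond orders and charges are ours, at B3LYP-D3(BJ)/def2-SVP on its geometries. The calculation finds a barrier of 70.0 kcal/mol for step 1. Beside it stands a reaction energy of 20.8 kcal/mol for step 1. The way back has a reverse barrier of 49.2 kcal/mol for step 1.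

B: And how far has each bond of the four-atom ring come in that one picture?

A: A word on the measures: the bond orders are of Wiberg's kind, in the IAO basis and the charges are IAO charges, at B3LYP-D3(BJ)/def2-SVP on the data set's geometries. The optimised structure has 1.63 Å for C7-O5 and 1.92 Å for C3-C7 and 1.95 Å for C4-O5 at the saddle point of step 1. The forming bond shows a C7-O5 bond order of 0.63. The two breaking bonds show a C3-C7 bond order of 0.48 and a C4-O5 bond order of 0.35. The remaining bond of the ring shows a C3-C4 bond order of 1.29.

B: Now the two molecules are the reactant side of the second step. Which of their atoms react?

A: Read the labels in `C=[C:4]=[CH:3][NH2:2]` and `C[C:7](=[O:10])[OH:5]`. N2 bears H2, N2 is bonded to C3, and C4 is the central carbon of the allene. In the acid C7 is double bonded to O10. At the saddle point the reacting atoms C7, C4, C3, N2, H2 and O10 form a ring of six atoms. In step 2 C7-C4 and O10-H2 form and N2-H2 breaks.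

B: And the product?

A: One molecule, `[H]/N=C/C(=C)C(C)(O)O`, with labels `[H]/[N:2]=[CH:3]/[C:4](=C)[C:7](C)([OH:10])[OH:5]`. C7 has four single bonds there: to its methyl group, to C4, to the hydroxyl oxygen O5, and to O10, which holds the former H2. The acid carbon has become a carbon with two hydroxyl groups. N2 keeps one hydrogen and is double bonded to C3, an imine. N2-C3 rises to a double bond, C3-C4 drops to a single bond, and C7-O10 drops to a single bond. C4 keeps its double bond to the methylene group. The drawn product holds no ring.

B: What does this step cost, and what does it return?

A: Computed for it are a barrier of 15.2 kcal/mol for step 2 and a reaction energy of -15.3 kcal/mol for step 2. The way back has a reverse barrier of 30.5 kcal/mol for step 2.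

B: How far are the three bonds in the six-atom ring?

A: The distances come out as 1.92 Å for C7-C4 and 1.67 Å for O10-H2 and 1.05 Å for N2-H2 at the saddle point of step 2. The carbon-carbon bond shows a C7-C4 bond order of 0.51. On either side of H2 there are an O10-H2 bond order of 0.13 and an N2-H2 bond order of 0.75. The three bonds that only change their order show a C3-C4 bond order of 1.32, an N2-C3 bond order of 1.49 and a C7-O10 bond order of 1.39.

B: What does the profile look like as a whole?

A: A caution comes before the answer.

We have joined these steps, which the data set holds as separate entries: one entry's product side is the next entry's reactant side, and its energies in the two entries agree within 0.05 kcal/mol. The numbers do not say that a molecule would take this road. As to the last side, this chain ends 5.5 kcal/mol above the starting molecule.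

B: Next, the two steps set against each other.

A: Judged by electronic energy, step 1 is the slowest step of this chain: its barrier, 70.0 kcal/mol, is the largest, and it is also the largest rise to any later saddle point. On the top of the profile, the highest point of this chain is the saddle point of step 1, 70.0 kcal/mol above the starting molecule.

B: That leaves the second saddle point on the common scale.

A: The saddle point of step 2 lies 36.0 kcal/mol above the starting molecule: the products of step 1 lie 20.8 kcal/mol above the starting molecule, and step 2's barrier of 15.2 kcal/mol comes on top of that.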